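On seeing `C[CH:8]=[N+:4]=[N-:1].CC(C)(C)O[C:6](C)=[CH2:2]>>CC(C)(C)O[C@:6]1(C)[N:1]=[N:4][C@@H:8](C)[CH2:2]1`, the forecaster thought of a diazo carbon and a terminal nitrogen closing onto the two ends of one double bond. As drawn, from left to right, this step is a 1,3-dipolar cycloaddition of a diazo compound to an alkene. Partner A is `C[CH:8]=[N+:4]=[N-:1]`, which bears N1, N4 and C8, and partner B is `[CH2:2]=[C:6](C)OC(C)(C)C`, which bears C2 and C6.

Which bonds are at stake? The drawing settles that. C8 is joined to C2 in the product and N1 is joined to C6, so C8-C2 and N1-C6 are the new bonds. C2-C6 drops to a single bond, and so does C8-N4. The ring as drawn has five members: C6, N1, N4, C8 and C2. N1 and N4 are linked by a double bond inside it, and C6 carries a methyl group and a tert-butoxy group.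

How long should the two new contacts be at the saddle point? The forecaster reasoned that the tert-butoxy group would push electron density onto C2. That should make C2 the nucleophilic end of the double bond. The forecaster judged C8 the more nucleophilic end of the dipole and N1 the more electrophilic site. The forecaster concluded that the two ends would approach unevenly, with C8-C2 considerably tighter than N1-C6. The contact at C6 should stay long for a further reason, since C6 would be turning into a quaternary centre. The forecaster guessed a length for each contact.

Where on the path should the saddle point lie? The forecaster reasoned that bond formation would be partial at both ends. It reasoned that the electronic reorganisation would be spread across the ring. The forecaster concluded that the transition state would be central.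

How high should the climb be? The forecaster argued that the alkene would be electron-rich and that the diazo compound would be a donor-type dipole as well. It concluded that the electronic match would be poor. The quaternary centre at C6 was thought to raise the barrier further. The forecaster guessed one figure for the barrier above the complex of the two partners.

What does the optimised saddle point look like? Take the contact at C2 to begin with. The optimised structure has C8-C2 measuring 2.22 Å at the transition state. The forecast of 2.15 Å for C8-C2 came out 0.07 Å too short, which counts as a hit.

Now the contact at C6. The same structure has N1-C6 measuring 2.34 Å. The forecast of 2.50 Å for N1-C6 came out 0.16 Å too long. The ring closes with C8-C2 measuring 1.54 Å at the product end of the path and N1-C6 measuring 1.52 Å.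

Lengths leave one question open: how far have the bonds come? Charges are IAO charges and bond orders are Wiberg bond orders in the IAO basis, at B3LYP-D3(BJ)/def2-SVP. The saddle point carries a C8-C2 bond order of 0.36 at the transition state and an N1-C6 bond order of 0.26. C8-C2 stands at 37% of its change in bond order, and N1-C6 stands at 28% of its change in bond order. The two forming bonds have made 32% of their change in bond order on average. Among the bonds already present in the partners, the same structure has a C8-N4 bond order of 1.28, a C2-C6 bond order of 1.50 and an N4-N1 bond order of 2.23. Along the path the bonds change in one stage. The blind forecast that the transition state would be central does not hold: the saddle point is early.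

What is the price of reaching that geometry? Each partner has to change its shape on the way to the saddle point. Now the energy, and the setting for it. The setting, unless another is named: electronic energy, ωB97M-V/def2-TZVP//B3LYP-D3(BJ)/def2-SVP, the gas phase, with a barrier measured from the complex of the two partners. The 21.5 kcal/mol of electronic energy to distort partner A, the 8.0 kcal/mol of electronic energy to distort partner B and the electronic interaction energy of -13.9 kcal/mol between them add up to the barrier of 15.6 kcal/mol in electronic energy above the separated molecules at B3LYP-D3(BJ)/def2-SVP in the gas phase. Beside it stands a 20.6 kcal/mol barrier at B3LYP-D3(BJ)/def2-SVP in the gas phase, in electronic energy, above the complex of the two partners. The depth of the complex is no sharp number here: in a double-zeta basis close partners borrow each other's basis functions, and that lowers both the complex and the transition state by a few kcal/mol against the separated molecules.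

Does the surrounding medium change this? At B3LYP-D3(BJ)/def2-SVP, in electronic energy, the SMD (solvation model based on density) continuum model of acetonitrile in place of the gas phase moves the barrier, counted from the separated molecules, by 0.7 kcal/mol: the two values count as about the same. At B3LYP-D3(BJ)/def2-SVP, in electronic energy, the SMD (solvation model based on density) continuum model of toluene in place of the gas phase moves the barrier, counted from the separated molecules, by 0.3 kcal/mol: the two values count as about the same.

And the step as a whole? The path closes with a -34.2 kcal/mol reaction energy at ωB97M-V/def2-TZVP//B3LYP-D3(BJ)/def2-SVP in the gas phase, in electronic energy, between the minima at the two ends of the path.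

Last comes the height of the climb from the complex of the two partners. The calculation gives a 23.4 kcal/mol barrier at ωB97M-V/def2-TZVP//B3LYP-D3(BJ)/def2-SVP in the gas phase, in electronic energy, above the complex of the two partners. The blind forecast of 22.0 kcal/mol for the barrier in electronic energy above the complex of the two partners at ωB97M-V/def2-TZVP//B3LYP-D3(BJ)/def2-SVP in the gas phase came out 1.4 kcal/mol too low, which counts as a hit.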